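Let us take this case slowly, and you begin with the drawings. The first partner is `C/[N:2]=[NH+:6]\[CH-:3]C`. Its three reacting atoms stand in a row: C3, then N6, then N2. C3 is drawn with a negative formal charge and bears a methyl group and a hydrogen. N6 is drawn with a positive formal charge and bears a hydrogen. N2 bears a methyl group. The second partner is `O=[CH:1][NH2:4]`, formamide: C1 is the carbonyl carbon, with an oxygen, a hydrogen and the amino nitrogen N4 on it.

Now look at the product, `C[N:2]([NH2:4])[NH:6][CH:3](C)[CH:1]=O`. What has happened to the amino group? It has left C1 and sits on N2, while the formyl group that remains hangs on C3. So two new bonds are needed and one old bond goes. C3-C1 forms. N2-N4 forms. N4-C1 breaks. Count the atoms that take part: C3, N6, N2, N4 and C1, so the reacting atoms make a ring of five at the transition state.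

That leaves you with questions the drawings cannot settle. How high is the barrier? Where on the path does the transition state lie? Does the carbon-carbon bond change along with the others, or is there an order?

Two conventions, and then we walk. On bonds, bond orders are Wiberg bond orders in the IAO basis. On energies, barriers are counted from the complex of the two partners; unless something else is named they are given in electronic energy, in the gas phase, at B3LYP-D3(BJ)/def2-SVP.

Stop on the way up and look at the three bonds around C1 and N4: 24% into the stretch of the path in which the bonds change, the electronic energy at B3LYP-D3(BJ)/def2-SVP in the gas phase stands at 41.1 kcal/mol above the complex of the two partners; C3-C1 is 1.95 Å long (bond order 0.44), N2-N4 is 2.43 Å long (0.10), N4-C1 is 1.43 Å long (1.05).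

Where is the top? The calculation finds that the transition state comes at 46% of the stretch of the path in which the bonds change. The climb comes out as a 47.3 kcal/mol barrier in electronic energy above the complex of the two partners at B3LYP-D3(BJ)/def2-SVP in the gas phase. Beside it the calculation gives a 44.8 kcal/mol barrier in electronic energy above the complex of the two partners at ωB97M-V/def2-TZVP//B3LYP-D3(BJ)/def2-SVP in the gas phase.

Beyond the top, turn your eye to the amino nitrogen N4, which stands between its old neighbour C1 and its new neighbour N2. Here, 74% into the stretch of the path in which the bonds change, the electronic energy at B3LYP-D3(BJ)/def2-SVP in the gas phase stands at 32.1 kcal/mol above the complex of the two partners; C3-C1 is 1.59 Å long (bond order 0.90), N2-N4 is 1.53 Å long (0.92), N4-C1 is 1.77 Å long (0.51).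

Set the two stops side by side for yourself and read each bond across them.

What of the sequence, then? For the two new bonds the calculation finds that along the path N2-N4 lags behind C3-C1. And for the old bond of the amide against the new carbon-carbon bond, along the path N4-C1 lags behind C3-C1.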